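What hangs on the reacting atoms can be read straight from the drawing, `O=[C:3]=[CH:1]c1cccs1.FC(F)(F)c1cccc([CH:5]=[O:9])c1>>O=[C:3]1[C@@H:1](c2cccs2)[C@@H:5](c2cccc(C(F)(F)F)c2)[O:9]1`: C1, the end carbon of the ketene, carries a hydrogen and a thiophene ring joined through its carbon next to sulfur; C3, the middle carbon, carries the ketene oxygen; C5 is the aldehyde carbon, with a hydrogen, O9 and a benzene ring that has a trifluoromethyl group in the meta position.

The step drawn here, read from left to right, is a [2+2] cycloaddition of a ketene with a carbonyl compound to a beta-lactone.

Two bonds form, C1-C5 and C3-O9. C1-C3 drops to a single bond and C5-O9 drops to a single bond. The product ring holds four atoms, two from each molecule.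

The forecaster pictured C1 as the nucleophilic end of the ketene. It reasoned that the thienyl group should raise the electron density there. It reasoned that the trifluoromethyl-bearing ring should pull electron density out of the carbonyl and ease the approach to C5. The forecaster expected a price all the same for twisting two flat partners across each other. The loss of conjugation between the thienyl ring and the ketene should add to that price. For the overall step, the forecaster reasoned that trading two pi bonds for two sigma bonds should release energy. The forecaster thought that closing the small ring and losing that conjugation should eat into the gain.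

Now the energies need a common footing. Barriers are counted from the separated molecules; unless something else is named they are given in electronic energy, in the gas phase, at ωB97M-V/def2-TZVP//B3LYP-D3(BJ)/def2-SVP. For this saddle point the calculation gives a barrier in electronic energy above the separated molecules at ωB97M-V/def2-TZVP//B3LYP-D3(BJ)/def2-SVP in the gas phase that comes to 21.1 kcal/mol. On the height of the step, the blind forecast of 29.0 kcal/mol for the barrier in electronic energy above the separated molecules at ωB97M-V/def2-TZVP//B3LYP-D3(BJ)/def2-SVP in the gas phase came out 7.9 kcal/mol too high.

That figure is the bare electronic energy, the first of several kinds. Zero-point energy is the vibrational energy that every molecule keeps even in its lowest state. With that term included, the step has a barrier in electronic energy with zero-point energy above the separated molecules at ωB97M-V/def2-TZVP//B3LYP-D3(BJ)/def2-SVP in the gas phase that comes to 22.3 kcal/mol. Enthalpy brings a barrier in enthalpy above the separated molecules at ωB97M-V/def2-TZVP//B3LYP-D3(BJ)/def2-SVP in the gas phase that comes to 21.9 kcal/mol. Free energy is where the picture changes, with a barrier in free energy (harmonic, 1 atm) above the separated molecules at ωB97M-V/def2-TZVP//B3LYP-D3(BJ)/def2-SVP in the gas phase that comes to 35.5 kcal/mol. Treating the low modes after Grimme brings a barrier in free energy (low modes after Grimme, 1 atm) above the separated molecules at ωB97M-V/def2-TZVP//B3LYP-D3(BJ)/def2-SVP in the gas phase that comes to 36.7 kcal/mol. Moving to the other standard state gives a barrier in free energy (harmonic, 1 M) above the separated molecules at ωB97M-V/def2-TZVP//B3LYP-D3(BJ)/def2-SVP in the gas phase that comes to 33.6 kcal/mol, and with both changes the step has a barrier in free energy (low modes after Grimme, 1 M) above the separated molecules at ωB97M-V/def2-TZVP//B3LYP-D3(BJ)/def2-SVP in the gas phase that comes to 34.8 kcal/mol.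

Next come other methods on the same structures: on the geometries optimised at B3LYP-D3(BJ)/def2-SVP, the saddle point's and those of the minima on both sides, the barrier in electronic energy above the separated molecules in the gas phase comes to 12.1 kcal/mol at B3LYP-D3(BJ)/def2-SVP, 17.4 kcal/mol at B3LYP/6-31G(d), 11.5 kcal/mol at PBE0-D3(BJ)/def2-SVP, 13.7 kcal/mol at PBE0-D3(BJ)/def2-TZVP and 21.1 kcal/mol at ωB97M-V/def2-TZVP. Measured against the level of the geometries, going from B3LYP-D3(BJ)/def2-SVP to B3LYP/6-31G(d)//B3LYP-D3(BJ)/def2-SVP, in electronic energy in the gas phase, raises the barrier, counted from the separated molecules, by 5.3 kcal/mol. Staying with that comparison, going from B3LYP-D3(BJ)/def2-SVP to PBE0-D3(BJ)/def2-SVP//B3LYP-D3(BJ)/def2-SVP, in electronic energy in the gas phase, moves the barrier, counted from the separated molecules, by 0.6 kcal/mol, which counts as about the same. The larger basis brings one last entry: going from B3LYP-D3(BJ)/def2-SVP to PBE0-D3(BJ)/def2-TZVP//B3LYP-D3(BJ)/def2-SVP, in electronic energy in the gas phase, raises the barrier, counted from the separated molecules, by 1.6 kcal/mol.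

That leaves where the step leads. The geometry level records a reaction energy of -22.3 kcal/mol in electronic energy between the minima at the two ends of the path at B3LYP-D3(BJ)/def2-SVP in the gas phase. The path shows a reaction energy of -26.6 kcal/mol in electronic energy between the minima at the two ends of the path at ωB97M-V/def2-TZVP//B3LYP-D3(BJ)/def2-SVP in the gas phase. The two sides show a reaction energy of -31.0 kcal/mol in electronic energy between the separate, relaxed molecules of the two sides at ωB97M-V/def2-TZVP//B3LYP-D3(BJ)/def2-SVP in the gas phase. The blind forecast of -22.0 kcal/mol for the reaction energy in electronic energy between the separate, relaxed molecules of the two sides at ωB97M-V/def2-TZVP//B3LYP-D3(BJ)/def2-SVP in the gas phase came out 9.0 kcal/mol too high.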